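Start with what the drawing shows. The reactant `C/[CH:7]=[CH:3]/[CH:4]=[O:6]` is a chain of four reacting atoms, C7, C3, C4 and O6. C7 carries a methyl group and a hydrogen, C3 sits next to the aldehyde carbon C4, and C4 is double-bonded to O6. The product `C[CH:7]1[O:6][CH:4]=[CH:3]1` is a four-membered ring holding one oxygen, with the methyl group still on C7. To get there, C7-O6 forms. C3-C7 drops to a single bond, C4-C3 rises to a double bond, and C4-O6 drops to a single bond. No atom leaves and none arrives.

What would one expect from the structures alone? The forecaster reasoned that only one new bond is made while the double bonds shift, so it expected the path to run in one stage through one ring-shaped transition state. The forecaster judged the closure to cost energy overall, since conjugation would be given up for a small ring. On that reasoning the forecaster expected a late transition state. For the barrier, the forecaster argued that it would have to exceed the energy cost of the reaction, and that twisting the chain and closing the ring would add to it. The methyl group was thought to add a further small cost by stabilising the reactant's double bond.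

Now the calculation, followed from the reactant end. At the transition state the reacting atoms form a ring of four atoms. A word on conventions: what follows is electronic energy at B3LYP-D3(BJ)/def2-SVP in the gas phase wherever nothing else is named, with each barrier counted from the minimum at the reactant end of the path. Also, the charges are IAO charges and the bond orders are of Wiberg's kind, in the IAO basis.

The thing to watch is the gap between C7 and O6. Near the start of the changes, at 3% of the stretch of the path in which the bonds change the electronic energy at B3LYP-D3(BJ)/def2-SVP in the gas phase is 37.4 kcal/mol above the minimum at the reactant end of the path, with C7-O6 at 2.27 Å (bond order 0.13). The next thing to look for is the top of the path. The calculation locates it plainly: the transition state lies at 49% of the stretch of the path in which the bonds change. On the position of the saddle point: the blind forecast that the transition state would be late does not hold: judged by how far the bond changes have come, the transition state is central.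

How high is the top? The path's own level yields a barrier in electronic energy above the minimum at the reactant end of the path at B3LYP-D3(BJ)/def2-SVP in the gas phase that comes to 51.4 kcal/mol. A second energy on the same geometry comes out as a barrier in electronic energy above the minimum at the reactant end of the path at ωB97M-V/def2-TZVP//B3LYP-D3(BJ)/def2-SVP in the gas phase that comes to 49.8 kcal/mol. As for the height, the blind forecast of 46.0 kcal/mol for the barrier in electronic energy above the minimum at the reactant end of the path at B3LYP-D3(BJ)/def2-SVP in the gas phase was 5.4 kcal/mol too low.

Past the top, the same pair of atoms is again the place to look. On the product side, at 79% of the stretch of the path in which the bonds change the electronic energy at B3LYP-D3(BJ)/def2-SVP in the gas phase is 45.3 kcal/mol above the minimum at the reactant end of the path, with C7-O6 at 1.76 Å (bond order 0.77).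

That leaves the question of how many stages the bond changes take. The blind forecast that the path would run in one stage holds: along the path the bonds change in one stage.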